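A: The first thought on seeing `COC(=O)O[C@H]1C[C@@H:3]2[CH:1]=[C:2](C(=O)OC)[C@H:8]1[O:4][C:9]2=O>>COC(=O)O[C@H]1C[CH:3]=[CH:1][C:2](C(=O)OC)=[CH:8]1.O=[C:9]=[O:4]` goes to the bridge across the ring. To the forecaster that bridge would straighten toward carbon dioxide and leave the ring behind.

B: Name the step before we go on.

A: As drawn, from left to right, this step is a retro-Diels-Alder loss of carbon dioxide from the bicyclic adduct of a 2-pyrone and an alkene.

B: Walk me through the drawing. What is attached where?

A: The carbon ring of the reactant has six members. The double bond lies between C1 and C2, and the ester group stands on C2. The bridge runs from C3 through the carbonyl carbon C9 to O4 and on to C8. The carbonate group stands on the ring carbon next to C8, and a methylene group lies between that carbon and C3.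

B: Which bonds have to change?

A: C3-C9 breaks and C8-O4 breaks. C3-C1 rises to a double bond, C2-C8 rises to a double bond, and C1-C2 drops to a single bond. O4-C9 rises to a double bond in the carbon dioxide.

B: What went into the forecaster's figure for the climb?

A: The forecaster reasoned that the diene product would be only modestly conjugated. It thought that the gain from releasing a small gas would be only partly felt at the transition state. The forecaster judged the barrier from these two points.

B: And the two breaking bonds at the saddle point?

A: The forecaster reasoned that C3-C9 and C8-O4 would both stretch past their bonded lengths and stay short of being severed. The forecaster judged C3-C9 to be the weaker of the two.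

B: What look did that give the transition state?

A: The forecaster concluded that the new double bonds would be partly developed and that the transition state would sit centrally on the path.

B: Now the calculation. How high is the climb?

A: What follows is free energy (low modes after Grimme, 1 M) at ωB97M-V/def2-TZVP on geometries from B3LYP-D3(BJ)/def2-SVP in the gas phase wherever nothing else is named, with each barrier counted from the reactant at its lowest located minimum. The barrier in free energy (low modes after Grimme, 1 M) above the reactant at its lowest located minimum in the gas phase, always with the saddle point and the minima on both sides as optimised at B3LYP-D3(BJ)/def2-SVP, comes to 29.6 kcal/mol at B3LYP-D3(BJ)/def2-SVP, 29.0 kcal/mol at B3LYP-D3(BJ)/6-31G(d), 33.2 kcal/mol at PBE0-D3(BJ)/def2-TZVP, 34.4 kcal/mol at ωB97X-D/6-311+G(d,p) and 36.2 kcal/mol at ωB97M-V/def2-TZVP. The blind forecast of 29.0 kcal/mol for the barrier in free energy (low modes after Grimme, 1 M) above the reactant at its lowest located minimum at ωB97M-V/def2-TZVP//B3LYP-D3(BJ)/def2-SVP in the gas phase was 7.2 kcal/mol too low.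

B: Does a continuum medium move it?

A: For one such medium, going from the gas phase to the SMD (solvation model based on density) continuum model of acetonitrile at B3LYP-D3(BJ)/def2-SVP, in electronic energy, moves the barrier, counted from the reactant at its lowest located minimum, by 0.2 kcal/mol, which counts as about the same.

B: How does the whole step end?

A: The step comes out at a -16.1 kcal/mol reaction energy in free energy (low modes after Grimme, 1 M) between the separate, relaxed molecules of the two sides at ωB97M-V/def2-TZVP//B3LYP-D3(BJ)/def2-SVP in the gas phase.

B: Now the saddle point. What marks it?

A: The optimised structure has a single imaginary frequency of 569i cm-1.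

B: What happens to C3-C9?

A: The path opens with C3-C9 at 1.53 Å at the reactant end of the path, and the saddle point has C3-C9 at 1.86 Å at the transition state. The forecast of 2.25 Å for C3-C9 was 0.39 Å too long.

B: And C8-O4?

A: Here the path opens with C8-O4 at 1.45 Å at the reactant end of the path, and the saddle point has C8-O4 at 2.10 Å at the transition state. The forecast of 2.05 Å for C8-O4 was 0.05 Å too short, which counts as a hit.

B: How do the two share the motion over the saddle?

A: C3-C9 makes up 71% of the stretching of the two breaking bonds in the imaginary mode, and C8-O4 makes up 29% of the stretching of the two breaking bonds in the imaginary mode.

B: What do the charges on the bridge atoms do?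

A: By bond order is meant the Wiberg bond order in the IAO basis, by charge the IAO charge, at B3LYP-D3(BJ)/def2-SVP. The oxygen O4 carries a charge of -0.33 e on O4 at the reactant end of the path and then a charge of -0.41 e on O4 at the transition state. The carbon C9 carries a charge of 0.51 e on C9 at the reactant end of the path and then a charge of 0.54 e on C9 at the transition state.

B: How far have the bonds come at the saddle point?

A: The bond order of C3-C9 at the transition state, 0.52, is larger than that of C8-O4, 0.30. The forecast that C3-C9 would be the weaker of the two does not hold. Around the ring the saddle point has a bond order of 1.33 for C3-C1 at the transition state, a bond order of 1.38 for C2-C8 and a bond order of 1.36 for C1-C2. C3-C9 stands at 44% of its change in bond order, and C8-O4 stands at 67% of its change in bond order. On average the two breaking bonds stand at 56% of their change in bond order. The blind forecast that the transition state would be central holds: this is a central transition state.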